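Groups at the reacting atoms, read off `CS[C:1]([O:5][CH2:3][C:8](c1ccccn1)=[CH2:9])=[S:4]>>CS[C:1](=[O:5])[S:4][CH2:9][C:8](c1ccccn1)=[CH2:3]`: C1 is a thiocarbonyl carbon that also carries a methylsulfanyl group, and C8, the middle carbon of the allyl unit C3, C8, C9, bears a pyridine ring, joined through the ring carbon next to the nitrogen.

As drawn, from left to right, this step is a [3,3] rearrangement of an O-allylic thiono compound to the S-allylic thiolo compound, drawn as one step.

Left side: a xanthate ester. O5 joins C1 to the methylene carbon C3, C8 is next along the chain, and C9 is the terminal methylene, doubly bonded to C8. S4 is the thiocarbonyl sulfur and has no other partner. Right side: a dithiocarbonate, with C1 now a carbonyl carbon bearing two sulfurs. S4 joins C1 to the methylene carbon C9, and C3 is the terminal methylene on C8. New on the product side: S4-C9, a carbon-sulfur single bond. Gone from it: O5-C3, the single bond that tied the allyl unit to oxygen. At the carbonyl end, C1-O5 rises to a double bond and S4-C1 drops to a single bond. Along the allyl unit, C3-C8 rises to a double bond and C8-C9 drops to a single bond.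

Each reaction energy is taken between the reactant and the product, each at its lowest located minimum; electronic energies in the gas phase are used throughout; the two levels differ in how the energy is computed, not in the structures: the geometries are those of B3LYP-D3(BJ)/def2-SVP.

From B3LYP-D3(BJ)/def2-SVP to B3LYP-D3(BJ)/def2-TZVP this step's reaction energy goes from -14.1 kcal/mol to -16.3 kcal/mol: a shift of -2.2 kcal/mol.

Within the class, over 367 counted steps, the same change of level shifts the reaction energy by -2.3 kcal/mol in the median, by -2.7 kcal/mol to -1.8 kcal/mol in eight of ten; among those counted, this step lies inside that span.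

For a further step in this class, the class's rule gives that step's reaction energy at B3LYP-D3(BJ)/def2-TZVP as the one at B3LYP-D3(BJ)/def2-SVP less 2.3 kcal/mol, allowing 0.5 kcal/mol, that span's farthest reach from its median; the margin tells how well the one level can stand in for the other in this class, not how accurate either is.

Worked on this step, -14.1 kcal/mol less 2.3 kcal/mol makes -16.4 kcal/mol, where B3LYP-D3(BJ)/def2-TZVP gives -16.3 kcal/mol; the difference, 0.1 kcal/mol, is inside the margin; taken over unchanged, the value at B3LYP-D3(BJ)/def2-SVP would lie 2.2 kcal/mol from the one at B3LYP-D3(BJ)/def2-TZVP.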